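`CC(C)(C)[C:7]#[N+:4][N-:5]C.N#CC[CH:9]=[CH2:8]`

Two bonds have to be made, C7-C8 and N5-C9, and no bond is marked to break outright; take nothing on trust and count them in `CC(C)(C)[C:7]#[N+:4][N-:5]C.N#CC[CH:9]=[CH2:8]>>CC(C)(C)[C:7]1=[N:4][N:5](C)[C@@H:9](CC#N)[CH2:8]1`.

The step drawn here, read from left to right, is a 1,3-dipolar cycloaddition of a nitrile imine to an alkene.

Check the left side atom by atom. In `CC(C)(C)[C:7]#[N+:4][N-:5]C`, C7 carries the tert-butyl group and is joined to N4 by a triple bond, N4 bears the formal plus charge, and N5 bears the formal minus charge and the methyl group. In `N#CC[CH:9]=[CH2:8]`, C8 is the methylene end of the double bond, and C9 carries the cyanomethyl group.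

Now the right side. In `CC(C)(C)[C:7]1=[N:4][N:5](C)[C@@H:9](CC#N)[CH2:8]1`, C7 is bonded to C8, N5 is bonded to C9, and C7-N4 is drawn as a double bond. C8-C9 drops to a single bond. The drawn product carries neither formal charge. It has a ring of five atoms, and the tert-butyl group and the methyl group still stand on C7 and on N5.

That much can be read from the drawing. The energies and the distances have to come from a calculation.

Unless something else is named, an energy here is an electronic energy at B3LYP-D3(BJ)/def2-SVP in the gas phase and a barrier is counted from the complex of the two partners. In what follows, the bond orders are of Wiberg's kind, in the IAO basis.

Look at the two pairs of atoms that must end up bonded, C7 with C8 and N5 with C9. How far apart do they stand near the start of the stretch?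

At 1% of the stretch of the path in which the bonds change, the electronic energy at B3LYP-D3(BJ)/def2-SVP in the gas phase is 3.0 kcal/mol above the complex of the two partners, with C7-C8 at 2.77 Å (bond order 0.05), N5-C9 at 2.84 Å (0.05).

The saddle point is the next thing to pin down, on the same scale. Where does the transition state lie?

The transition state is reached at 38% of the stretch of the path in which the bonds change.

And how high does the energy stand there?

The calculation gives a barrier that comes to 6.9 kcal/mol in electronic energy above the complex of the two partners at B3LYP-D3(BJ)/def2-SVP in the gas phase. Beside it stands a barrier that comes to 8.9 kcal/mol in electronic energy above the complex of the two partners at ωB97M-V/def2-TZVP//B3LYP-D3(BJ)/def2-SVP in the gas phase.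

Is that position early or late, judged by C7-C8 and N5-C9?

Early or late is judged here by the bond orders: on average the two forming bonds have come 24% of their way at the transition state (early under 40%, late over 60%), which makes it early; the place on the way, in per cent of the stretch, is a second measure.

Along the path the bonds change in one stage.

What do C7-C8 and N5-C9 measure further on, beyond the transition state?

At 77% of the stretch of the path in which the bonds change, the electronic energy at B3LYP-D3(BJ)/def2-SVP in the gas phase is 18.9 kcal/mol below the complex of the two partners, with C7-C8 at 1.72 Å (bond order 0.86), N5-C9 at 2.01 Å (0.69).

The path goes on beyond the point at 77% of that stretch: the energy there is still 40.1 kcal/mol above the minimum at the product end of the path. The step as drawn has a reaction energy of -59.0 kcal/mol in electronic energy between the minima at the two ends of the path at B3LYP-D3(BJ)/def2-SVP in the gas phase.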